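`Brc1ccc([C:8]2=[CH:2][CH:4]=[CH:6][C@@H:9]2[SiH3:7])cc1`

Start with what sits at the reacting atoms: a silyl group on C9 and, on the ring atom next to it, C8, a para-bromophenyl group, all there to read in the reaction as drawn: `Brc1ccc([C:8]2=[CH:2][CH:4]=[CH:6][C@@H:9]2[SiH3:7])cc1>>Brc1ccc([C@:8]2([SiH3:7])[CH:9]=[CH:6][CH:4]=[CH:2]2)cc1`. As drawn, from left to right, this step is a [1,5]-sigmatropic shift of a silyl group around a cyclopentadiene ring.

What else do you see in the reactant? It is a five-membered carbon ring with one saturated ring carbon, C9, which bears a hydrogen as well as the silyl group, Si7 with its three hydrogens. C8 carries the aryl group and has no hydrogen of its own. The other three ring carbons, C2, C4 and C6, bear one hydrogen each. And where are the double bonds? C8-C2 is one and C4-C6 is the other. Between them lies C2-C4, a single bond, and C9-C6 is a single bond too.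

What has to change? Si7-C9 breaks. Si7-C8 forms, so silicon ends up one ring atom along, on the carbon that carries the aryl group. Inside the ring, C8-C2 drops to a single bond and C4-C6 drops to a single bond. C2-C4 rises to a double bond and C9-C6 rises to a double bond. The bromine and the aryl ring take no part in any of these changes.

And what is new in the product? C8 is now the saturated ring carbon, with the silyl group and the para-bromophenyl group on that one atom, and C9 keeps its hydrogen as a doubly bonded ring carbon.

Counted from the reactant at its lowest located minimum: electronic energies, gas phase, geometries from B3LYP-D3(BJ)/def2-SVP throughout. At B3LYP-D3(BJ)/def2-SVP this step's barrier is 17.2 kcal/mol, at ωB97M-V/def2-TZVP 14.5 kcal/mol: a move by -2.7 kcal/mol. Eight of ten of the 212 steps of its class computed alike show a move between -2.6 kcal/mol and -1.3 kcal/mol, with a median of -1.7 kcal/mol: this step lies under the lower end of that span. A next step of this class computed alike: its barrier at B3LYP-D3(BJ)/def2-SVP plus the class's median, give or take 0.9 kcal/mol, is what to expect at ωB97M-V/def2-TZVP: it held in eight of ten or more of these steps. For this step the sum is 15.5 kcal/mol and the barrier at ωB97M-V/def2-TZVP 14.5 kcal/mol: 1.0 kcal/mol apart, outside the allowance.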